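How high is the barrier of this step, when one saddle point can be quoted as several different numbers?

Begin with the structures as drawn: `C/[CH:1]=[CH:9]/[CH:6]=[CH2:3].c1cc(C[CH:7]=[O:4])co1>>C[C@@H:1]1[CH:9]=[CH:6][CH2:3][O:4][C@H:7]1Cc1ccoc1`. C1 carries a methyl group and stands at one end of the diene, the chain running from C1 through C9 and C6 to C3. C3 is a methylene end with no substituent. C7 is the aldehyde carbon, double-bonded to O4, and a methylene group links C7 to the furan ring. Two bonds form, C1-C7 and C3-O4, and they close a ring of six atoms. In the product, C9-C6 has risen to a double bond, while C1-C9, C6-C3 and C7-O4 have each dropped to a single bond.

As drawn, from left to right, this step is a hetero-Diels-Alder reaction of a diene with a heterodienophile.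

The forecaster reasoned that an aldehyde carrying only an alkyl-type substituent would be a poor partner for a diene with a single methyl group. The forecaster thought that distortion of both partners and lost translational and rotational freedom would add to the cost. It expected a barrier above that of an all-carbon case. For the reaction energy, the forecaster reasoned that two pi bonds would be traded for two sigma bonds. The forecaster argued that the strong carbonyl pi bond would shrink the gain against an all-carbon case, so the step should still run downhill from the separated molecules.

Now the energies. Unless something else is named, an energy here is an electronic energy at ωB97M-V/def2-TZVP on geometries from B3LYP-D3(BJ)/def2-SVP in the gas phase and a barrier is counted from the separated molecules. On that footing the calculation gives a 26.9 kcal/mol barrier in electronic energy above the separated molecules at ωB97M-V/def2-TZVP//B3LYP-D3(BJ)/def2-SVP in the gas phase. The blind forecast of 27.0 kcal/mol for the barrier in electronic energy above the separated molecules at ωB97M-V/def2-TZVP//B3LYP-D3(BJ)/def2-SVP in the gas phase came out 0.1 kcal/mol too high, which counts as a hit.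

The separated molecules are one possible zero. The partners also form a complex, and counted from it the calculation has a 29.1 kcal/mol barrier in electronic energy above the complex of the two partners at ωB97M-V/def2-TZVP//B3LYP-D3(BJ)/def2-SVP in the gas phase. The gap between these two zeros can be read at the level of the geometries: counted from the complex of the two partners the barrier in electronic energy at B3LYP-D3(BJ)/def2-SVP in the gas phase is 3.1 kcal/mol higher than counted from the separated molecules. The depth of the complex is no sharp number here: in a double-zeta basis close partners borrow each other's basis functions, and that lowers both the complex and the transition state by a few kcal/mol against the separated molecules.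

Next, keep the geometries and change the method: the barrier in electronic energy above the separated molecules in the gas phase, always with the saddle point and the minima on both sides as optimised at B3LYP-D3(BJ)/def2-SVP, comes to 21.3 kcal/mol at B3LYP-D3(BJ)/def2-SVP, 19.6 kcal/mol at PBE0-D3(BJ)/def2-SVP, 26.3 kcal/mol at ωB97X-D/6-311+G(d,p) and 26.9 kcal/mol at ωB97M-V/def2-TZVP. Taking the level of the geometries as the reference, from B3LYP-D3(BJ)/def2-SVP to PBE0-D3(BJ)/def2-SVP//B3LYP-D3(BJ)/def2-SVP the barrier, counted from the separated molecules, falls by 1.7 kcal/mol; both barriers are in electronic energy in the gas phase. With the same reference, from B3LYP-D3(BJ)/def2-SVP to ωB97X-D/6-311+G(d,p)//B3LYP-D3(BJ)/def2-SVP the barrier, counted from the separated molecules, rises by 5.0 kcal/mol; both barriers are in electronic energy in the gas phase.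

The last thing to vary is the medium. At B3LYP-D3(BJ)/def2-SVP, in electronic energy, a conductor-like polarizable continuum model of acetonitrile in place of the gas phase raises the barrier, counted from the separated molecules, by 1.8 kcal/mol. A second model of the same solvent completes that pair: at B3LYP-D3(BJ)/def2-SVP, in electronic energy, the SMD (solvation model based on density) continuum model of acetonitrile in place of the gas phase raises the barrier, counted from the separated molecules, by 2.0 kcal/mol. Turning to the other solvent, at B3LYP-D3(BJ)/def2-SVP, in electronic energy, a conductor-like polarizable continuum model of toluene in place of the gas phase moves the barrier, counted from the separated molecules, by 0.9 kcal/mol: the two values count as about the same. Its second model comes next: at B3LYP-D3(BJ)/def2-SVP, in electronic energy, the SMD (solvation model based on density) continuum model of toluene in place of the gas phase raises the barrier, counted from the separated molecules, by 1.5 kcal/mol.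

That leaves the place where the step leads. The step has a reaction energy that comes to -24.1 kcal/mol in electronic energy between the minima at the two ends of the path at ωB97M-V/def2-TZVP//B3LYP-D3(BJ)/def2-SVP in the gas phase. The path shows a reaction energy that comes to -21.8 kcal/mol in electronic energy between the minima at the two ends of the path at B3LYP-D3(BJ)/def2-SVP in the gas phase. The two sides show a reaction energy that comes to -26.3 kcal/mol in electronic energy between the separate, relaxed molecules of the two sides at ωB97M-V/def2-TZVP//B3LYP-D3(BJ)/def2-SVP in the gas phase. The blind forecast of -20.0 kcal/mol for the reaction energy in electronic energy between the separate, relaxed molecules of the two sides at ωB97M-V/def2-TZVP//B3LYP-D3(BJ)/def2-SVP in the gas phase came out 6.3 kcal/mol too high. The transition state computed for this step is the exo one; the endo one lies lower in energy.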